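On seeing the reaction `Cc1c(OCc2ccccn2)ccc2c(=O)nc(N(Cc3ccccn3)[c:7]3cnc[cH:1][cH:5]3)oc12.[CH3:3]>>Cc1c(OCc2ccccn2)ccc2c(=O)nc(N(Cc3ccccn3)[C:7]3=CN=C[CH:1][C@H:5]3[CH3:3])oc12`, the forecaster reasoned that attack at C5 would disrupt the aromatic pyridine ring and spread the radical over C7, C1 and the ring nitrogen. In kind, the step is an addition of a small carbon radical to a carbon of a six-membered aromatic ring. As drawn, C5 lies between C7 and C1 in the six-membered ring, C7 bears the amino nitrogen, and C3 is the carbon of the methyl radical. C5-C3 forms, while C5-C1 and C7-C5 each drop to a single bond. In the drawn product, C5 bears the methyl carbon and C1 carries the unpaired electron.

The new bond should pay for the disruption of the ring, so the step should release energy and should still need activation. The forecaster judged the methyl radical to be nearly neutral and slightly nucleophilic. The ring nitrogen should make the ring somewhat electron-poor and should carry spin in the adduct, which should lower the barrier slightly. The amino group on C7 was expected to donate little to the ring, but it could help stabilise the spin on C7. Dispersion attraction between the radical and so large a molecule should lower the energy as well. From these arguments the forecaster inferred a figure for the barrier. A step that released energy over that barrier should have an early transition state. The forecaster expected a long forming C5-C3 bond there, well beyond a normal single bond. The forecaster inferred a figure for that distance as well.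

The calculated energies come next. Throughout, counting starts at the isolated molecules, with gas-phase electronic energy. Both energies and geometries come from the neural network potential OrbMol v2. The addition of the methyl radical to C5 has a barrier of 7.9 kcal/mol, and the blind guess of 7.5 kcal/mol for the barrier was 0.4 kcal/mol too low. The two sides of the reaction are separated by a reaction energy of -17.6 kcal/mol, between the separate, relaxed molecules of both sides. A single initial conformer underlies the barrier.

The geometry begins with the two ring bonds that meet at C5. The substrate has a C5-C1 length of 1.38 Å at the start of the path beside C7-C5 measuring 1.39 Å at the path's reactant end. Those same two bonds show C5-C1 of length 1.41 Å at the saddle and C7-C5 measuring 1.41 Å in the transition structure. The adduct has C5-C1 at 1.49 Å at the product end, C7-C5 measuring 1.50 Å in the path's last minimum and C5-C3 measuring 1.54 Å at the product end of the path. One distance is left to read, that of the forming bond. The calculation returns a C5-C3 distance of 2.18 Å at the transition state, and the forecast of 2.27 Å for C5-C3 lay 0.09 Å too long. The potential mimics ωB97M-V/def2-TZVPD. The energy of the separated reactants was raised by four tenths of a kcal/mol, to agree with DFT on similar steps.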